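The forecaster thought of one thing on seeing the structures: a four-electron ring closure of a diene, the reverse of a cyclobutene opening. I start from the same drawings.

The open compound is `[CH2:6]=[C:9](N)[C:2](=[CH2:5])N`. It has two methylene ends, C5 and C6. Each hangs on an inner carbon, C5 on C2 and C6 on C9. Each inner carbon carries an amino group. The closed compound is `N[C:9]1=[C:2](N)[CH2:5][CH2:6]1`, a ring of four carbons. What must happen is plain from the drawing. C5-C6 forms. C2-C5 drops to a single bond. C9-C6 drops to a single bond. C2-C9 rises to a double bond. The amino groups keep their places on C2 and C9.

Now the forecaster's reasoning, in brief. The forecaster reasoned that the closure should cost energy, since the small ring would be the poorer partner and would give up the conjugation of the diene. From that it expected a saddle point on the product side, with the methylene ends already rotated toward each other. The forecaster argued that the amino groups would take no direct part, since they sit on carbons that do not make the new bond. It thought that their donation would push electron density onto the two ends and make the approach more repulsive. It also thought that two neighbouring amino groups would unsettle the open form a little. The forecaster concluded that these effects should roughly cancel, and that the barrier would stay near that of the unsubstituted parent. For the new bond it expected a distance past the midpoint of its contraction.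

I take the geometry before anything else. How close are the two ends at the saddle point? The optimised structure has C5-C6 at 2.13 Å at the transition state. On that distance, the forecast of 2.12 Å for C5-C6 was 0.01 Å too short, which counts as a hit. For scale, the finished ring shows C5-C6 at 1.57 Å at the product end of the path.

Next I want the bonding. A word on definitions: bond orders are Wiberg bond orders in the IAO basis and charges are IAO charges, at B3LYP-D3(BJ)/def2-SVP. The new contact carries a bond order of 0.62 for C5-C6 at the transition state. The two flanks come out as a bond order of 1.29 for C2-C5 and a bond order of 1.29 for C9-C6. The middle bond stands at a bond order of 1.42 for C2-C9. As for the course of the change, the path runs in one stage.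

How far along is the new bond? In the calculation, C5-C6 has covered 61% of the way to its product bond order at the transition state. The blind forecast that the transition state would be late holds: the saddle point is late.

The ends also carry charge, and I check both places on the path. For one methylene carbon I find -0.39 e on C5 at the reactant end of the path and -0.30 e on C5 at the transition state. Its twin has -0.39 e on C6 at the reactant end of the path and -0.30 e on C6 at the transition state.

Now the energies. The convention comes in here: the level is M06-2X/def2-TZVP//B3LYP-D3(BJ)/def2-SVP in the gas phase and the energies are given in electronic energy, unless something else is named; a barrier is counted from the minimum at the reactant end of the path. The two ends of the path are separated by a 10.7 kcal/mol reaction energy in electronic energy between the minima at the two ends of the path at M06-2X/def2-TZVP//B3LYP-D3(BJ)/def2-SVP in the gas phase.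

That leaves the height of the climb. I look at three levels on one geometry. The geometry level itself yields a 43.6 kcal/mol barrier in electronic energy above the minimum at the reactant end of the path at B3LYP-D3(BJ)/def2-SVP in the gas phase. A second functional returns a 44.3 kcal/mol barrier in electronic energy above the minimum at the reactant end of the path at ωB97M-V/def2-TZVP//B3LYP-D3(BJ)/def2-SVP in the gas phase. The reference value is a 45.5 kcal/mol barrier in electronic energy above the minimum at the reactant end of the path at M06-2X/def2-TZVP//B3LYP-D3(BJ)/def2-SVP in the gas phase. Against this number, the blind forecast of 41.0 kcal/mol for the barrier in electronic energy above the minimum at the reactant end of the path at M06-2X/def2-TZVP//B3LYP-D3(BJ)/def2-SVP in the gas phase was 4.5 kcal/mol too low.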